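In `C[C:6]1(C)[CH:8]=[CH:2][CH:1]=[C:9](C2CCC2)[S:7]1>>C[C:6](C)=[CH:8]/[CH:2]=[CH:1]\[C:9](C1CCC1)=[S:7]`, two methyl groups sit on C6 and a cyclobutyl group sits on C9, the two ring carbons bonded to S7. As drawn, from left to right, this step is a six-electron ring opening of a 2H-thiopyran, in which the bond from sulfur to the saturated ring carbon breaks, to an open-chain thiocarbonyl compound with a cis middle double bond. The reactant is a six-membered ring of five carbons and one sulfur, running C6, C8, C2, C1, C9, S7 and back to C6. Its two double bonds join C8 to C2 and C1 to C9, and C8, C2 and C1 each carry one hydrogen. C6 carries no hydrogen. The product is an open chain with C6 at one end and S7 at the other, S7 being bonded to C9 alone. S7-C6 is gone on the product side, and no new pair of atoms is joined. Three double bonds stand in the product: S7-C9 rises to a double bond, C6-C8 rises to a double bond and C2-C1 rises to a double bond. C8-C2 drops to a single bond, and C1-C9 drops to a single bond. In the product the two methyl groups stand on a doubly bonded carbon, and the cyclobutyl group stands on the thiocarbonyl carbon. By reaction energy is meant the difference between the reactant and the product, each at its lowest located minimum; the comparison is of electronic energies in the gas phase; one set of geometries, optimised at B3LYP-D3(BJ)/def2-SVP, serves both levels. For this step the calculation gives a reaction energy of 17.4 kcal/mol at M06-2X/def2-TZVP and of 18.9 kcal/mol at ωB97M-V/def2-TZVP: a shift of +1.5 kcal/mol. Among the 290 steps counted for this class, the shift has a median of +1.4 kcal/mol, eight of ten from +0.8 kcal/mol to +1.7 kcal/mol; among those counted, this step lies inside that span. As to a further step of the class, the class's rule gives its reaction energy at ωB97M-V/def2-TZVP as the one at M06-2X/def2-TZVP plus 1.4 kcal/mol; the margin is 0.6 kcal/mol, as far as that span reaches from the median; what the margin covers is the shift's spread among the counted steps, not the error of either level. This step by the rule: 17.4 kcal/mol plus 1.4 kcal/mol comes to 18.8 kcal/mol; at ωB97M-V/def2-TZVP the calculation gives 18.9 kcal/mol, a gap of 0.1 kcal/mol, inside the margin.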